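`CC(C)[C:3]1=[C:6](Cl)[C:9](=[O:1])[C:8](=[O:4])[O:7]1>>CC(C)[C:3]([C:6](Cl)=[C:9]=[O:1])=[O:7].[C-:8]#[O+:4]`

`Clc1cccc([C:3]2=[C:6](Cl)[C:9](=[O:1])[C:8](=[O:4])[O:7]2)c1>>[O+:4]#[C-:8].Clc1cccc([C:3](=[O:7])[C:6](Cl)=[C:9]=[O:1])c1`

Each of the two reactions drawn here, read from left to right, is a loss of carbon monoxide from a furan-2,3-dione to an alpha-oxoketene.

The single change between the two structures is the group on C3: the isopropyl member carries an isopropyl group there, joined through its central carbon, and the 3-chlorophenyl member carries a benzene ring with a chlorine meta to the point of attachment. The rest of the drawing is the same in both. Each reactant is a five-membered ring made of C3, C6, C9, C8 and O7, with O7 as the one ring oxygen. C3 and C6 share the ring double bond, and C6 bears a chlorine. C9 and C8 are neighbouring carbonyl carbons, with O1 on C9 and O4 on C8, and C8 is also bonded to O7.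

In both reactions two bonds break, O7-C8 and C8-C9, and no bond forms between atoms that were apart. C8 leaves the ring with O4 as carbon monoxide, and C8-O4 rises to a triple bond. O7-C3 rises to a double bond, which makes C3 a ketone carbon. C6-C3 drops to a single bond. C9-C6 rises to a double bond, so C6, C9 and O1 make up the ketene end of the open chain. The varied group stands on C3, next to O7, an end of a breaking bond. It stays on C3 in the alpha-oxoketene, the second product.

No lower barrier is named where the two lie within 1.0 kcal/mol; every barrier below is computed at B3LYP-D3(BJ)/def2-SVP in the gas phase; the zero of both barriers is the reactant at its lowest located minimum; the geometries come from B3LYP-D3(BJ)/def2-SVP for both kinds of energy, the harmonic frequencies from the same level; to get the zero-point-corrected energy, the harmonic vibrations' zero-point energy is added to the electronic energy.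

In electronic energy, the isopropyl member has a barrier of 30.7 kcal/mol and the 3-chlorophenyl member one of 34.9 kcal/mol, a gap of 4.2 kcal/mol with the isopropyl member as the lower.

The isopropyl member comes to a barrier of 27.9 kcal/mol in the zero-point-corrected energy, the 3-chlorophenyl member to one of 31.9 kcal/mol, a gap of 4.0 kcal/mol with the isopropyl member as the lower.

From electronic energy to the zero-point-corrected energy the isopropyl member's barrier moves by -2.8 kcal/mol and the 3-chlorophenyl member's by -3.0 kcal/mol; the gap between the two, counted as the 3-chlorophenyl member's barrier less the isopropyl member's, changes from +4.2 kcal/mol to +4.0 kcal/mol, by 0.2 kcal/mol.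

Among 345 counted pairs that 238 reactions of the class form, the same change of the kind of energy moves a barrier by 2.8 kcal/mol in the median and a pair's gap by 0.1 kcal/mol, sizes without sign; eight of ten gaps move by 0.2 kcal/mol or less; 196 of the pairs have a gap that is called in electronic energy: in the zero-point-corrected energy the order is kept in 191 of these, turned round in none and too close to call in 5; the count takes in this pair too.

Should a further pair of this class come up, carry the gap over from electronic energy to the zero-point-corrected energy unchanged and allow 0.2 kcal/mol, which covers eight cases of ten; a single barrier is another matter: its median move, 2.8 kcal/mol, is at least twice the gap's, 0.1 kcal/mol; the 0.2 kcal/mol comes from the spread of the gaps' moves and says nothing of the error of the harmonic treatment.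

The gap of this pair moves by 0.2 kcal/mol, which lies within the 0.2 kcal/mol that covers eight cases of ten; the order of the two holds, with the isopropyl member the lower in electronic energy as in the zero-point-corrected energy.

How often such an estimate holds was counted on some computed cases of the class; for further cases it may hold less often.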